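Groups first. On the diene `COC(=O)[C:4]([C:7](C)=[CH2:1])=[CH2:3]` a methoxycarbonyl group sits on C4 and a methyl group sits on C7. C4 is bonded to the methylene end C3. C7 is bonded to the methylene end C1. So the two inner carbons carry the groups, and the two ends carry hydrogen alone. The partner is `FC[CH:5]=[O:9]`. C5 is its carbonyl carbon, and it carries a hydrogen and a fluoromethyl group. O9 is its carbonyl oxygen. I write the whole step like this: `COC(=O)[C:4]([C:7](C)=[CH2:1])=[CH2:3].FC[CH:5]=[O:9]>>COC(=O)[C:4]1=[C:7](C)[CH2:1][O:9][C@H:5](CF)[CH2:3]1`.

I commit to the bond changes now. C3-C5 forms. C1-O9 forms. Those are the two new bonds. C5-O9 drops to a single bond. C3-C4 drops to a single bond. C7-C1 drops to a single bond. C4-C7 rises to a double bond. The reacting atoms make a ring of six atoms at the transition state. The product `COC(=O)[C:4]1=[C:7](C)[CH2:1][O:9][C@H:5](CF)[CH2:3]1` is a six-membered ring with one oxygen in it. Its double bond sits between C4 and C7, and the methoxycarbonyl group stays on C4.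

Three other members change one thing. The group on C4 becomes chlorine in `[CH2:1]=[C:7](C)[C:4](=[CH2:3])Cl`, fluorine in `[CH2:1]=[C:7](C)[C:4](=[CH2:3])F` and methoxy in `[CH2:1]=[C:7](C)[C:4](=[CH2:3])OC`. The methyl group on C7 stays, and so does the partner. Every member builds the same two bonds, C3-C5 and C1-O9. Where does the change sit? C4 gains no new bond of its own. It stands directly beside C3, one of the carbons that does. I sort the members by the atom bonded to C4. That atom is carbon in the methoxycarbonyl member, oxygen in the methoxy member, and a halogen in the chloro and fluoro members.

What would someone say from these structures alone? The forecaster reasoned that C5 would be the electrophilic end of the partner. It reasoned that positive charge would build on C4 during the attack of C3 on C5. The forecaster judged that the group on C4 would control the barrier through its power to stabilise that charge. The methoxy group was thought to be the strongest donor of the four. The forecaster expected that member to have the lowest barrier. The two halogens should withdraw inductively and donate through their lone pairs. The forecaster argued that fluorine would overlap better with carbon than chlorine, and it expected the fluoro member to sit below the chloro member. The methoxycarbonyl group was thought to be the one net acceptor. The forecaster expected it to withdraw from C4 where charge would have to build. That member should have the highest barrier.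

Time for energies. Unless something else is named, barriers are counted from the separated molecules and given in electronic energy, in the gas phase, at ωB97M-V/def2-TZVP//B3LYP-D3(BJ)/def2-SVP. The members are compared by their exo transition states, and the endo ones are left out. How high are the four barriers? The blind forecast that the barriers would rise in the order the methoxy member, the fluoro member, the chloro member and the methoxycarbonyl member holds as far as the calculation tells them apart: in rising order of the barrier in electronic energy above the separated molecules at ωB97M-V/def2-TZVP//B3LYP-D3(BJ)/def2-SVP in the gas phase: the methoxy member, 20.4 kcal/mol; the chloro member, 22.8 kcal/mol, and the methoxycarbonyl member, 23.0 kcal/mol, and the fluoro member, 23.1 kcal/mol, about the same. For the spread I note a range of 2.7 kcal/mol between the lowest and the highest value of the barrier in electronic energy above the separated molecules at ωB97M-V/def2-TZVP//B3LYP-D3(BJ)/def2-SVP in the gas phase in the series. The second set of barriers in the calculation has a range of 3.1 kcal/mol between the lowest and the highest value of the barrier in electronic energy above the separated molecules at B3LYP-D3(BJ)/def2-SVP in the gas phase in the series.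

What else moves from member to member? I ask about one quantity at a time. The reaction energy comes first.

In rising order of the reaction energy in electronic energy between the separate, relaxed molecules of the two sides at ωB97M-V/def2-TZVP//B3LYP-D3(BJ)/def2-SVP in the gas phase: the methoxycarbonyl member, -35.0 kcal/mol; the chloro member, -32.4 kcal/mol; the fluoro member, -30.3 kcal/mol; the methoxy member, -26.9 kcal/mol.

Next, the transition states. The bond orders are of Wiberg's kind, in the IAO basis, at B3LYP-D3(BJ)/def2-SVP. I take C3-C5 and ask what share of its change has happened at the saddle point. In rising order of the share of its change in bond order that C3-C5 has made at the transition state: the methoxycarbonyl member, 45%, and the chloro member, 48%, and the fluoro member, 50%, about the same; the methoxy member, 59%. Now the same question for C1-O9. In rising order of the share of its change in bond order that C1-O9 has made at the transition state: the methoxy member, 23%; the chloro member, 31%, and the fluoro member, 31%, and the methoxycarbonyl member, 32%, about the same. Distances give a second view of that bond. In rising order of the length of C1-O9 at the transition state: the methoxycarbonyl member, 2.10 Å, and the chloro member, 2.12 Å, and the fluoro member, 2.13 Å, about the same; the methoxy member, 2.31 Å.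

Now the other new bond. For C3-C5 the optimised structures have a C3-C5 distance of 2.03 Å at the transition state of the methoxycarbonyl member, a C3-C5 distance of 2.01 Å at the transition state of the chloro member and a C3-C5 distance of 1.98 Å at the transition state of the fluoro member. The methoxy member I take by itself, with both distances in view: lengths of 1.84 Å for C3-C5 and 2.31 Å for C1-O9 at the transition state of the methoxy member. C3-C5 is further along than C1-O9 at the transition state of the methoxy member. The two halogen members come next. At the transition state of the chloro member, C3-C5 is further along than C1-O9, and at the transition state of the fluoro member, C3-C5 is further along than C1-O9.

Last, I place each saddle point on its path. The transition state of the chloro member is early, and the transition state of the methoxycarbonyl member is early. The transition state of the methoxy member is central, and the transition state of the fluoro member is central.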